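How high is the barrier for this step, and how much does that number depend on the level of theory?

Start with the drawing: `C/C(N)=[C:6](C)\[C:7](=[C:1](/C)O)[NH2:4]>>C/C(N)=[C:6](/C)[C:1](C)(O)[C-:7]=[NH2+:4]`. In the reactant, C1 carries a methyl group and a hydroxyl group and is double-bonded to C7. C7 carries an amino group through N4 and is singly bonded to C6. C6 carries a methyl group of its own and is double-bonded to a further carbon, which holds another methyl group and a second amino group.

Now look at the product. C1 has four single bonds: to its methyl group, to its hydroxyl group, to C6 and to C7. C7 is bonded to C1 and N4, and the drawing puts a formal negative charge on C7 and a formal positive charge on N4. So C1-C6 forms and C7-C6 breaks in the same step: C6, with its double bond, passes from C7 to the neighbouring C1. C7-N4 gains double-bond character, and C7-C1 drops to a single bond.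

The saddle point and the minima on both sides were optimised at B3LYP-D3(BJ)/def2-SVP, in the gas phase. At the saddle point, C1, C6 and C7 form a ring of three atoms, and C7-N4 lies outside it. Every other level here is a single point on those structures.

That leaves two open questions. How high is the saddle point at the level that found it, and what do the other levels give for the same structures? One convention comes along with the numbers: what follows is electronic energy at B3LYP-D3(BJ)/def2-SVP in the gas phase wherever nothing else is named, with each barrier counted from the minimum at the reactant end of the path.

The optimisation's own energies put the step at a barrier of 66.8 kcal/mol in electronic energy above the minimum at the reactant end of the path at B3LYP-D3(BJ)/def2-SVP in the gas phase. Keeping the structures, one single point yields a barrier of 66.8 kcal/mol in electronic energy above the minimum at the reactant end of the path at B3LYP/def2-SVP//B3LYP-D3(BJ)/def2-SVP in the gas phase. The other single point yields a barrier of 65.0 kcal/mol in electronic energy above the minimum at the reactant end of the path at ωB97M-V/def2-TZVP//B3LYP-D3(BJ)/def2-SVP in the gas phase.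

Now for the two ends of the path. The optimisation's own energies separate them by a 43.9 kcal/mol reaction energy in electronic energy between the minima at the two ends of the path at B3LYP-D3(BJ)/def2-SVP in the gas phase. The first single point gives a 44.0 kcal/mol reaction energy in electronic energy between the minima at the two ends of the path at B3LYP/def2-SVP//B3LYP-D3(BJ)/def2-SVP in the gas phase. The second gives a 39.9 kcal/mol reaction energy in electronic energy between the minima at the two ends of the path at ωB97M-V/def2-TZVP//B3LYP-D3(BJ)/def2-SVP in the gas phase.

What remains is to set each barrier against the one from the optimisation, taking the levels in the same order. Set against B3LYP-D3(BJ)/def2-SVP, B3LYP/def2-SVP//B3LYP-D3(BJ)/def2-SVP moves the barrier, counted from the minimum at the reactant end of the path, by 0.0 kcal/mol, which counts as about the same, both in electronic energy in the gas phase. For the remaining level, set against B3LYP-D3(BJ)/def2-SVP, ωB97M-V/def2-TZVP//B3LYP-D3(BJ)/def2-SVP lowers the barrier, counted from the minimum at the reactant end of the path, by 1.8 kcal/mol, both in electronic energy in the gas phase.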